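In the azide `Fc1c(F)c(F)c([N:1]=[N+:7]=[N-:6])c(F)c1F`, the chain of three nitrogens ends at N1 on one side and N6 on the other, with N7 between them, and N1 carries a pentafluorophenyl ring. As drawn, N7 bears a positive formal charge and N6 a negative one. In the alkyne `CC(=O)[C:9]#[CH:4]`, C9 carries an acetyl group, C4 carries a hydrogen atom, and these two carbons are joined by a triple bond. The product `CC(=O)[c:9]1[n:1](-c2c(F)c(F)c(F)c(F)c2F)[n:7][n:6][cH:4]1` has a five-membered ring of three nitrogens and two carbons. Its labels show N1 bonded to C9 and N6 bonded to C4, so two bonds form: N1-C9 and N6-C4. In the ring, the pentafluorophenyl group on N1 and the acetyl group on C9 stand on neighbouring atoms, and the hydrogen on C4 stands next to N6. As drawn, from left to right, this step is a 1,3-dipolar cycloaddition of an azide to an alkyne.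

The saddle point of this step and the minima on both sides were optimised at B3LYP-D3(BJ)/def2-SVP, and each other level here is a single point on those structures. How high is the barrier at the level of the optimisation? What shift in that barrier comes with each of the other levels, and what reaction energy goes with each? What follows is electronic energy at B3LYP-D3(BJ)/def2-SVP in the gas phase, with each barrier counted from the separated molecules, wherever nothing else is named. For the climb to the saddle point, the calculation gives a barrier of 7.9 kcal/mol at B3LYP-D3(BJ)/def2-SVP in the gas phase, in electronic energy, above the separated molecules. The whole step, from the two reactants to the ring, comes out with a reaction energy of -74.8 kcal/mol at B3LYP-D3(BJ)/def2-SVP in the gas phase, in electronic energy, between the separate, relaxed molecules of the two sides.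

The basis set is the next thing to change, as a single point on the optimised structures. The climb now comes to a barrier of 12.2 kcal/mol at B3LYP-D3(BJ)/def2-TZVP//B3LYP-D3(BJ)/def2-SVP in the gas phase, in electronic energy, above the separated molecules. For the whole step, the energies give a reaction energy of -66.7 kcal/mol at B3LYP-D3(BJ)/def2-TZVP//B3LYP-D3(BJ)/def2-SVP in the gas phase, in electronic energy, between the separate, relaxed molecules of the two sides. With B3LYP-D3(BJ)/def2-SVP as the reference, B3LYP-D3(BJ)/def2-TZVP//B3LYP-D3(BJ)/def2-SVP gives a barrier, counted from the separated molecules, that is 4.3 kcal/mol higher, in electronic energy in the gas phase.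

A change of functional comes next, again as a single point on those structures, with the basis set of the previous level. Here the climb comes out as a barrier of 17.1 kcal/mol at ωB97X-D/def2-TZVP//B3LYP-D3(BJ)/def2-SVP in the gas phase, in electronic energy, above the separated molecules. The whole step carries a reaction energy of -73.4 kcal/mol at ωB97X-D/def2-TZVP//B3LYP-D3(BJ)/def2-SVP in the gas phase, in electronic energy, between the separate, relaxed molecules of the two sides. With B3LYP-D3(BJ)/def2-SVP as the reference, ωB97X-D/def2-TZVP//B3LYP-D3(BJ)/def2-SVP gives a barrier, counted from the separated molecules, that is 9.2 kcal/mol higher, in electronic energy in the gas phase.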